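In `C/[N:3]=[N+:5](\C)[N-:2]C(=O)C(F)(F)F.C[CH:4]=[CH2:8]>>C[N:3]1[N:5](C)[N:2](C(=O)C(F)(F)F)[C@@H:4](C)[CH2:8]1`, the bonds N3-C8 and N2-C4 have to be made. The step drawn here, read from left to right, is a 1,3-dipolar cycloaddition of an azimine to an alkene. The azimine is a chain of three nitrogen atoms, N3, N5 and N2. N3 carries a methyl group and is joined by a double bond to N5. N5, the middle atom, carries a methyl group of its own and the formal positive charge, and a single bond links it to N2. N2 carries the formal negative charge and a trifluoroacetyl group. The alkene is propene: C4 is the alkene carbon that bears the methyl group, and C8 is the methylene end. The new bond N3-C8 joins the methylene end to the terminal nitrogen with the methyl group. The new bond N2-C4 joins the methyl-bearing carbon to the terminal nitrogen with the trifluoroacetyl group. N3-N5 drops to a single bond, and C8-C4 drops to a single bond. The product is a five-membered ring of N3, N5, N2, C4 and C8 with no formal charges, and C4 is its stereocentre. No structure was relaxed in a solvent model: each such model acts on the gas-phase geometries as they are; a barrier is counted from the separated molecules; the barriers told here are electronic energies, all at B3LYP-D3(BJ)/def2-SVP. For this step a barrier of 5.0 kcal/mol in the gas phase stands beside one of 9.8 kcal/mol in a conductor-like polarizable continuum model of acetonitrile: a change of +4.8 kcal/mol. Across the 203 steps counted in this class, a median shift of +4.1 kcal/mol is found, and a span of +1.7 kcal/mol to +6.3 kcal/mol for eight of ten; this step is one of the counted; it lies within that span. Should a further step of the class come up, to get the barrier in the conductor-like model of acetonitrile, add 4.1 kcal/mol to the one in the gas phase, plus or minus 2.4 kcal/mol, the farthest that the span runs from its median; what the margin covers is the shift's spread among the counted steps, not a model's error; more than half of the median shift is margin here (2.4 kcal/mol of 4.1 kcal/mol): the direction carries to a further step, the size much less so. With this step's own numbers the rule reads 5.0 kcal/mol plus 4.1 kcal/mol, or 9.1 kcal/mol; computed in the conductor-like model of acetonitrile, the barrier is 9.8 kcal/mol, a distance of 0.7 kcal/mol, inside the margin; without the 4.1 kcal/mol of the rule the gap is 4.8 kcal/mol. This step's gas-phase barrier is better taken from ωB97M-V/def2-TZVP, which on the same geometries gives 12.1 kcal/mol.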